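The ring in which the bonds change has five atoms, and it can be read off the reaction as drawn: `CC(=O)[C:6]#[N+:7][N-:3]C.C1COC([C:4]#[N:8])O1>>CC(=O)[c:6]1[n:7][n:3](C)[c:4](C2OCCO2)[n:8]1`. As drawn, from left to right, this step is a 1,3-dipolar cycloaddition of a nitrile imine to a nitrile. Of the two reactants, `C[N-:3][N+:7]#[C:6]C(C)=O` brings C6, N7 and N3, with the acetyl group on C6 and the methyl group on N3. The partner `[N:8]#[C:4]C1OCCO1` brings C4 and N8, the cyano group, with the dioxolane ring on C4. C6-N8 forms as a new bond, and N3-C4 closes the ring. The product `CC(=O)c1nc(C2OCCO2)n(C)n1` has a new ring of two carbons and three nitrogens.

How high is the pass between the reactants and this product? And how far does that figure depend on the kind of energy quoted? Anyone reading a computational paper meets several numbers under the one word barrier, and all of those below belong to the same saddle point, so it pays to take them one at a time.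

For a working number, energies are given in electronic energy at ωB97M-V/def2-TZVP//B3LYP-D3(BJ)/def2-SVP in the gas phase, unless something else is named, and a barrier is counted from the separated molecules. The starting figure for this step is a barrier of 5.3 kcal/mol in electronic energy above the separated molecules at ωB97M-V/def2-TZVP//B3LYP-D3(BJ)/def2-SVP in the gas phase. Zero-point energy is the next item, and with it the step has a barrier of 6.2 kcal/mol in electronic energy with zero-point energy above the separated molecules at ωB97M-V/def2-TZVP//B3LYP-D3(BJ)/def2-SVP in the gas phase. Going from electronic energy to electronic energy with zero-point energy at B3LYP-D3(BJ)/def2-SVP in the gas phase moves the barrier, counted from the separated molecules, by 0.9 kcal/mol, which counts as about the same.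

The enthalpy of activation is the heat content of the saddle point minus that of the separated reactants, with vibrational and thermal motion counted in both. The step shows a barrier of 5.8 kcal/mol in enthalpy above the separated molecules at ωB97M-V/def2-TZVP//B3LYP-D3(BJ)/def2-SVP in the gas phase. Going from electronic energy to enthalpy at B3LYP-D3(BJ)/def2-SVP in the gas phase moves the barrier, counted from the separated molecules, by 0.5 kcal/mol, which counts as about the same.

Free energy comes next, and here the step has a barrier of 19.3 kcal/mol in free energy (harmonic, 1 atm) above the separated molecules at ωB97M-V/def2-TZVP//B3LYP-D3(BJ)/def2-SVP in the gas phase. Going from electronic energy to free energy (harmonic, 1 atm) at B3LYP-D3(BJ)/def2-SVP in the gas phase raises the barrier, counted from the separated molecules, by 14.0 kcal/mol. The low modes can get a treatment of their own, and the step then has a barrier of 19.9 kcal/mol in free energy (low modes after Grimme, 1 atm) above the separated molecules at ωB97M-V/def2-TZVP//B3LYP-D3(BJ)/def2-SVP in the gas phase. Going from electronic energy to free energy (low modes after Grimme, 1 atm) at B3LYP-D3(BJ)/def2-SVP in the gas phase raises the barrier, counted from the separated molecules, by 14.6 kcal/mol.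

The standard state is the remaining choice. The harmonic treatment then has a barrier of 17.4 kcal/mol in free energy (harmonic, 1 M) above the separated molecules at ωB97M-V/def2-TZVP//B3LYP-D3(BJ)/def2-SVP in the gas phase. The Grimme treatment has a barrier of 18.0 kcal/mol in free energy (low modes after Grimme, 1 M) above the separated molecules at ωB97M-V/def2-TZVP//B3LYP-D3(BJ)/def2-SVP in the gas phase.

Where does the step lead once the ring is closed? The path has a reaction energy of -74.8 kcal/mol in electronic energy between the minima at the two ends of the path at B3LYP-D3(BJ)/def2-SVP in the gas phase. The step shows a reaction energy of -79.7 kcal/mol in electronic energy between the minima at the two ends of the path at ωB97M-V/def2-TZVP//B3LYP-D3(BJ)/def2-SVP in the gas phase.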